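How far along its path does the saddle point of this step lie, and does the step go with others of its kind?

Look at the groups around the reacting atoms in `CO[C:7](C)=[C:8]=O.Fc1cc(F)cc([CH:5]=[O:1])c1>>CO[C@:7]1(C)[C:8](=O)[O:1][C@H:5]1c1cc(F)cc(F)c1`. On the left stands `CO[C:7](C)=[C:8]=O`. Its C7 carries a methoxy group and a methyl group and is double-bonded to C8. Its C8 has no substituent: besides C7, its only neighbour is the terminal oxygen, again joined by a double bond. Beside it stands `Fc1cc(F)cc([CH:5]=[O:1])c1`. Its C5 carries one hydrogen and an aromatic ring and is double-bonded to O1. That ring holds two fluorine atoms, each meta to the ring carbon that bears C5. On the right stands `CO[C@:7]1(C)[C:8](=O)[O:1][C@H:5]1c1cc(F)cc(F)c1`.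

As drawn, from left to right, this step is a [2+2] cycloaddition of a ketene with a carbonyl compound to a beta-lactone.

Now take the changes one bond at a time. C7-C5 forms, joining the carbon with the methoxy and methyl groups to the carbon with the hydrogen and the aromatic ring. C8-O1 forms, joining the former ketene carbon to the former aldehyde oxygen. Read the pairing with care: C7 goes to C5, and C8 goes to O1. No bond breaks. C7-C8 drops to a single bond, and C5-O1 drops to a single bond.

The product holds a four-membered ring. Going round it, one passes C7, C8, O1 and C5, and then comes back to C7. In that ring, C7 keeps its methoxy and methyl groups, so it now has four neighbours and no hydrogen. C8 keeps its terminal oxygen by a double bond and is now the carbonyl carbon of the ring, with O1 as its single-bonded neighbour. C5 keeps its hydrogen and its aromatic ring. The product is drawn with a defined configuration at C7 and at C5. The methoxy group, the methyl group, the aromatic ring and its two fluorine atoms stay as drawn on either side of the arrow.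

How far have C7-C5 and C8-O1 come at the saddle point, on the path followed down to both ends?

At B3LYP-D3(BJ)/def2-SVP in the gas phase: electronic energies, counted from the complex of the two partners; a bond's progress is the share made of its change in Wiberg bond order between the path's two ends.

The barrier comes to 18.4 kcal/mol, the reaction energy to -30.1 kcal/mol.

The saddle point has C7-C5 at 2.58 Å (bond order 0.16) and C8-O1 at 1.89 Å (bond order 0.36).

The 342 steps of its class, computed alike, have a median of 34% for how far the two forming bonds have come at the saddle point, and eight of ten lie between 29% and 41%; here it is 25% on the mean: this step lies under the lower end of that span.

Up to a reaction energy of -30.7 kcal/mol, their median, these steps make up the more downhill half, with saddle points at a median of 32%; the other half at 36%: 4 points apart, the more downhill half the less far along, but step by step the tie is weak (a correlation of +0.33 between reaction energy and progress; under +0.50): in this class the two halves do not part clearly; this step is of the less downhill half.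

Taken class by class, 87 classes computed alike: the classes' saddle points lie at a median of 27% in the third with the most downhill median reaction energies (-107.9 kcal/mol to -31.5 kcal/mol), 39% in the middle third, 51% in the third at the uphill end (-9.5 kcal/mol to +39.7 kcal/mol); this step's class, at -30.7 kcal/mol, belongs to the middle third; for related steps textbooks know this direction, the more downhill the earlier the saddle point, as the Hammond postulate.

Within 7 points of the median of this step's class: there lie eight of ten or more of its steps, and so much a next step of the class has to allow for.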